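`C[C:9]([CH:5]=[CH2:4])=[CH2:3].C[N:7]=[O:1]`

Two methyl groups to keep track of here. One sits on C9, an inner carbon of the diene `[CH2:4]=[CH:5][C:9](=[CH2:3])C`; the other sits on N7 of the nitroso partner `C[N:7]=[O:1]`. Going along the diene: C3 is a methylene end, double-bonded to C9; C9 carries the methyl group and is single-bonded to C5; C5 carries one hydrogen and is double-bonded to C4, the second methylene end. So the chain reads C3, C9, C5, C4, and the methyl branch stands right next to C3, with C5 between it and C4. In the partner, N7 holds its methyl group and a double bond to O1, and O1 is a terminal atom with no substituent.

Each end of the diene picks up one atom of the nitroso group, in the same step: C4-N7 forms and C3-O1 forms. That is two new bonds, and both of them are sigma bonds to a methylene carbon. Inside the old diene the bonds reorganise: C5-C9 rises to a double bond, while C4-C5 and C9-C3 each drop to a single bond. N7-O1 also drops to a single bond. At the transition state the reacting atoms form a ring of six atoms, on the endo approach.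

The product is `C[C:9]1=[CH:5][CH2:4][N:7](C)[O:1][CH2:3]1`, a six-membered ring with oxygen and nitrogen as neighbours. Around the ring: C9, C5, C4, N7, O1, C3. The diene's methyl group stays on C9, now a ring alkene carbon bonded to the methylene C3, and C3 carries O1. The other methyl group stays on N7, which sits between the methylene C4 and O1.

For this reaction's class there is a card, counted over 34 reactions that we computed ourselves; as drawn, each is a hetero-Diels-Alder reaction of a diene with a heterodienophile, and each has a path that joins its two ends; all of them are computed here along the path that takes the endo approach, form pairings other than those of a cyclopentadiene, a furan, butadiene, a 1-substituted open-chain diene or a 2-substituted open-chain diene with an aliphatic aldehyde, and have 7 to 9 non-hydrogen atoms in all. The level is ωB97M-V/def2-TZVP//B3LYP-D3(BJ)/def2-SVP in the gas phase, the energies are electronic, and a barrier counts from the separated molecules. Eight of ten barriers of the card lie between 11.8 kcal/mol and 19.4 kcal/mol; the median is 13.6 kcal/mol. How far such an estimate carries, the members show: left out in turn and given the median of the others, they are missed by 2.8 kcal/mol on the mean; for 59% of them the estimate lies within two kcal/mol. Made without this reaction, the estimate is 13.5 kcal/mol. Its calculated barrier is 14.8 kcal/mol. That lies inside the span of the card's middle eight tenths. At 1.3 kcal/mol too low, the estimate's miss is smaller than the card's mean error of 2.8 kcal/mol. At the saddle point, C4-N7 measures 1.66 Å to 1.97 Å in eight of ten of the card's reactions, 1.93 Å by the card's estimate and 1.92 Å in the calculation; C3-O1 measures 2.06 Å to 2.64 Å in eight of ten of the card's reactions, 2.56 Å by the card's estimate and 2.61 Å in the calculation. By how far its bonds have changed, this is an early transition state.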